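`Fc1cc(F)cc(C[S:5][O:1][CH2:2][C:3]#[CH:4])c1`

C4-S5 to be made, C2-O1 to be broken: those are the two bonds of `Fc1cc(F)cc(C[S:5][O:1][CH2:2][C:3]#[CH:4])c1>>Fc1cc(F)cc(C[S@:5]([CH:4]=[C:3]=[CH2:2])=[O:1])c1`.

The step drawn here, read from left to right, is a [2,3]-sigmatropic rearrangement of a propargylic sulfenate to an allenyl sulfoxide.

What is the molecule on the left? S5 holds two single bonds, one to O1 and one to a benzyl methylene whose aromatic ring carries two fluorines, each meta to the ring carbon that holds that methylene. O1 is joined to C2, a methylene carbon with two hydrogens. C2 is joined to C3, and C3 is triply bonded to C4, a terminal alkyne carbon with one hydrogen.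

What is the molecule on the right? S5 now holds three atoms: O1, C4 and the benzyl methylene. It is drawn as a stereocentre, with one configuration given. C2, C3 and C4 form the allene, with C3 at its centre and a double bond to each neighbour, C2 as its terminal methylene, and C4 bearing one hydrogen and the sulfur.

Which other bonds are drawn differently? O1-S5, single on the left, is a double bond on the right. C3-C2, also single on the left, rises to a double bond. C4-C3 stands as a double bond where the left side has a triple bond.

One set of geometries, optimised at B3LYP-D3(BJ)/def2-SVP, serves both levels; reaction energies are differences between the reactant and the product, each at its lowest located minimum; electronic energies in the gas phase are used throughout.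

For this step the calculation gives a reaction energy of -1.8 kcal/mol at M06-2X/def2-TZVP and of -4.4 kcal/mol at ωB97M-V/def2-TZVP: the reaction energy shifts by -2.6 kcal/mol.

In this class, with 138 steps counted, shifts run from -3.4 kcal/mol to -1.9 kcal/mol in eight cases of ten, with a median of -2.6 kcal/mol; this step, one of those counted, lies inside that span.

As to a further step of the class, take 2.6 kcal/mol off its reaction energy at M06-2X/def2-TZVP to estimate the one at ωB97M-V/def2-TZVP; 0.8 kcal/mol is the margin, that span's farthest reach from its median; it is the shift's spread that the margin measures: how near either level comes to the true value is another matter.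

Worked on this step, -1.8 kcal/mol less 2.6 kcal/mol makes -4.4 kcal/mol: the value at ωB97M-V/def2-TZVP, to the tenth; the rule aside, 2.6 kcal/mol separates the value at M06-2X/def2-TZVP from the value at ωB97M-V/def2-TZVP.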